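Begin with the bonds that change, and find them in the drawing: `[Pd:6](<-[P:1](C(C)C)(C(C)C)C(C)C)([Br:2])[CH2:3][CH2:4]c1cccc(Br)c1N(C1=NCCN1)CC(=C)C>>[PdH:6]<-1(<-[P:1](C(C)C)(C(C)C)C(C)C)(<-[CH:4](c2c(N(C3NCCN=3)CC(C)=C)c(Br)ccc2)=[CH2:3]1)[Br:2]`. By the drawing, Pd6-H4 forms, and C4-H4 breaks; C4 joins Pd6 as part of the bound alkene. What do you call such a step? The step is the loss of a beta hydrogen from a palladium alkyl to the metal. What sits on the metal? At the start Pd6 bears triisopropylphosphine and bromide. The alkyl chain runs from C3 to C4, and C4 carries a benzene ring; the ring carbon beside that attachment holds a nitrogen, which bears a five-membered ring with two nitrogens and an alkene arm. A neural network potential named OrbMol v2 produced both geometries and energies. Now, what does the drawing leave open? First, does the metal touch anything beyond its drawn bonds? The drawing omits it, but at the start H4 and C4 are already held by Pd6, an agostic contact. Second, where do the groups stand around the metal? At the start C3 stands across Pd6 from P1, at the end the former H4 from Br2; forms with the ligands rearranged were not computed. Now follow the shape. How far has the hydrogen travelled from carbon by the saddle? In the starting form C4-H4 is 1.17 Å, at the top of the barrier 1.66 Å. And where does it land on the metal? Pd6-H4 is 1.57 Å at the top of the barrier and 1.52 Å in the final form. How does C4 sit toward the metal? Pd6-C4 runs from 2.35 Å in the starting form to 2.27 Å at the top of the barrier. What happens to the chain itself? C3-C4 runs from 1.49 Å through 1.40 Å at the top of the barrier to 1.35 Å, and Pd6-C3 runs from 2.01 Å through 2.13 Å at the top of the barrier to 2.33 Å. What about the remaining ligands? Pd6-P1 runs from 2.40 Å in the starting form to 2.34 Å at the top of the barrier and to 2.26 Å in the final form, and Pd6-Br2 moves from 2.46 Å in the starting form to 2.52 Å at the top of the barrier and to 2.56 Å in the final form. OrbMol v2 imitates ωB97M-V/def2-TZVPD; a small network trained at that level on similar steps corrected its electronic energies. Now, how tall is the step? The scale is gas-phase electronic energy, from the first minimum, unless noted. The path passes a saddle point 4.5 kcal/mol above the start in electronic energy, and the same path carries a free energy barrier of 4.1 kcal/mol at 298 K and one atmosphere (low modes treated after Grimme). The barrier is that of a single initial conformer. Where does the step end up? End minus start is 0.8 kcal/mol in electronic energy, too little to call one the lower. The thermal terms were taken from the potential without the correction. The free energy of the step at 298 K comes to 0.6 kcal/mol. Keep one point in mind as you read these figures: zero-point energy is not part of the electronic energies, and a hydrogen moves in this step.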